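Which bonds have to be made and broken in the step `C[CH:8]([N:2]=[CH2:7])[CH3:1]>>C[CH:8]=[N+:2]=[CH-:7].[CH4:1]`, what do the reacting atoms bear, and how high is its barrier?

In this step, as in every member of its class, a carbon-hydrogen bond forms, a carbon-carbon bond breaks, a carbon-hydrogen bond breaks and a carbon-nitrogen single bond becomes a double bond; the members are steps that start from one molecule, all from two public data sets and recomputed here. In the steps of one class the same bonds change and the same ones share an atom; the members have at most 9 non-hydrogen atoms.

The bonds to be made and broken are these: C1-H7 forms, C7-H7 breaks and C8-C1 breaks, and C8-N2 rises to a double bond. The reactant `[CH2:7]=[N:2][CH:8](C)[CH3:1]` is an imine. N2 is joined by a double bond to the methylene carbon C7 and by a single bond to C8. C7 bears two hydrogens, and H7 is one of them. C8 is the methine carbon of an isopropyl group: it bears one hydrogen, N2, the methyl carbon C1 and a second methyl group that has no label. The one molecule becomes two. C1 with its three hydrogens and H7 is methane, `C`. New in `[CH-:7]=[N+:2]=[CH:8]C` is the double bond C8-N2, which gives a chain of three heavy atoms joined by two double bonds. N2 now bears a formal positive charge, C7 bears one hydrogen and a formal negative charge, and C8 bears one hydrogen and the unlabelled methyl group.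

The two barriers are taken from the minimum at the reactant end of the path; one level serves throughout, B3LYP-D3(BJ)/def2-SVP in the gas phase, for geometries and harmonic frequencies too; in this class one molecule passes through the saddle point. At absolute zero the vibrations still hold energy, the zero-point energy; its change up to the saddle point corrects the electronic barrier. This step's barrier is 79.0 kcal/mol in electronic energy and 73.0 kcal/mol with zero-point energy: a correction of -6.0 kcal/mol. 38 steps counted for the class: a median correction of -5.7 kcal/mol, four in five between -6.3 kcal/mol and -3.9 kcal/mol; this step's correction lies inside that range. For a further step of the class: its electronic barrier less 5.7 kcal/mol, margin 1.8 kcal/mol: enough in at least four of five counted steps. What the median correction gives here, 73.3 kcal/mol, misses the computed 73.0 kcal/mol by 0.3 kcal/mol: inside the margin.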